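Let us start from the drawing: `C/[C:3](=[N:4]\C1CC1)[N-:7][N+:9]#[C:1]c1cc(F)cc(F)c1>>C[c:3]1[n:4](C2CC2)[c:1](-c2cc(F)cc(F)c2)[n:9][n:7]1`. As drawn, from left to right, this step is a ring closure of an N-imidoyl nitrile imine to a 4H-1,2,4-triazole. What sits on the atoms that react? C1, at one end of the chain, carries a phenyl ring with a fluorine atom on each of its two meta positions. N4, at the other end, carries a cyclopropyl group. C3, next to N4, carries a methyl group. And what links the two ends? Read along the chain from C1 and you meet N9, then N7, then C3, then N4. C1 is triply bonded to N9, and N9 bears a formal positive charge. N7 bears a formal negative charge and has single bonds to N9 and to C3. C3 is doubly bonded to N4. You are looking at five atoms in an open chain, with C1 and N4 as yet unbonded. Which bond is new? C1-N4 forms, and it closes a five-membered ring. What becomes of the bonds already there? Write the product with localised bonds and you can read them off. C3-N4 drops to a single bond. N7-C3 rises to a double bond. C1-N9 goes from a triple bond to a double bond. In the product N4 bears three single bonds, to C1, to C3 and to the cyclopropyl group, and the formal charges on N7 and N9 are gone. In this class one molecule passes through the saddle point; its barriers here are measured from the reactant at its lowest located minimum, at B3LYP-D3(BJ)/def2-SVP, on that level's own geometries and harmonic frequencies, the gas ideal at 1 atm, 298.15 K. Three terms lead from the electronic barrier to the free energy of activation: zero-point energy, thermal enthalpy, and minus the temperature times the entropy, each as a change. A barrier of 6.1 kcal/mol in free energy stands beside this step's electronic barrier of 4.9 kcal/mol: the correction is +1.2 kcal/mol. 65 steps counted for the class: a median correction of +0.6 kcal/mol, four in five between 0.0 kcal/mol and +1.2 kcal/mol; this step's correction lies at the upper end of that range. With only the electronic barrier of a further step in hand: add 0.6 kcal/mol, keep 0.6 kcal/mol as margin; at least four of five counted steps lay inside. On this step the rule predicts 5.5 kcal/mol, the calculation finds 6.1 kcal/mol, 0.6 kcal/mol away, inside the margin.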